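A: Read the reactant `C[C:2](=O)[NH:7][C:9](=O)[C:1](N)=O` as drawn. N7 carries one hydrogen and sits between two carbonyl carbons, C2 and C9. C2 bears a methyl group. C9 is bonded to C1, itself a carbonyl carbon that bears an amino group.

B: And the products?

A: `C[C:2](=O)[C:1](N)=O` and `O=[C:9]=[NH:7]`. C1-C2 forms, C9-C1 breaks, N7-C2 breaks. The reacting atoms C1, C9, N7 and C2 make a ring of four atoms at the transition state.

B: What would one expect from the structures alone?

A: The forecaster reasoned that nothing in the molecule eases the shift of C1 between two carbonyl carbons. It expected the barrier to be that of a four-centre carbon migration. The forecaster thought the departing fragment would gain stability quickly as C9 straightens, so that C9-C1 should stretch readily. The forecaster argued that C1-C2 could tighten only once N7 lets go of C2, so that this contact should still be long. It guessed that the breaking of C9-C1 would be further along than the making of C1-C2.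

B: Then tell me whose numbers follow.

The energies are electronic energies at B3LYP-D3/TZVP in the gas phase, each side as the set optimised it, each molecule on its own: the energies and the saddle point come from the RGD1 data set, which assigned the saddle point to this reaction with a trained classifier and reports no path followed from it at a DFT level. Ours are the bond orders (Wiberg, IAO basis) and the IAO charges, at B3LYP-D3(BJ)/def2-SVP on the set's geometries.

A: The optimised saddle point has C1-C2 at 1.97 Å and C9-C1 at 2.20 Å and N7-C2 at 1.64 Å at the transition state.

B: How do the two carbon-carbon distances compare with what was forecast?

A: For the new bond, the forecast of 2.00 Å for C1-C2 came out 0.03 Å too long, which counts as a hit. The forecast of 2.10 Å for C9-C1 came out 0.10 Å too short, which counts as a hit.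

B: Distances are one gauge. What do the bond orders say?

A: The Wiberg analysis finds a C1-C2 bond order of 0.44, a C9-C1 bond order of 0.22 and an N7-C2 bond order of 0.64. The bond that stays in the isocyanic acid fragment shows an N7-C9 bond order of 1.52.

B: And as shares of each bond's change?

A: Turning to the two bonds at C1: the forecast that C9-C1 would be further along than C1-C2 at the transition state holds: at the transition state, C1-C2 is less advanced than C9-C1; by the shares of their change, 75% for C9-C1 and 49% for C1-C2. For the third bond, N7-C2 has made 42% of its change in bond order. Between the two breaking bonds, C9-C1 is further along than N7-C2 at the transition state.

B: Where does that place the saddle point between the two sides?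

A: The three forming and breaking bonds have made 55% of their change in bond order on average at the transition state, and the transition state is central.

B: Now the height.

A: The calculation gives a barrier above the reactant that comes to 80.3 kcal/mol. On that figure, the blind forecast of 88.0 kcal/mol for the barrier came out 7.7 kcal/mol too high.

B: And the two sides against each other?

A: The products stand at a 22.6 kcal/mol reaction energy.

B: So for the way back?

A: The back reaction faces a 57.7 kcal/mol reverse barrier above the separate products.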